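`F[C:2]([CH:8]=[CH2:6])=[CH2:1].c1coc(C[CH:4]=[O:9])c1`

The question is what replacing the fluoro group on C2 by a methylsulfonyl group does to the barrier and the transition state of the ring closure with the aldehyde `O=CCc1ccco1`.

The fluoro member is drawn as `F[C:2]([CH:8]=[CH2:6])=[CH2:1].c1coc(C[CH:4]=[O:9])c1>>F[C:2]1=[CH:8][CH2:6][C@H:4](Cc2ccco2)[O:9][CH2:1]1`. The methylsulfonyl member starts from `[CH2:6]=[CH:8][C:2](=[CH2:1])S(C)(=O)=O`, and the aldehyde partner stays the same. In both, the varied group sits on C2, which also carries the bond to C8 and the double bond to C1. C2 itself takes on no new atom as drawn: it stands next to C1, where the aldehyde oxygen O9 arrives. C6, at the other end of the diene, takes the aldehyde carbon C4, which bears the furylmethyl arm. Two bonds form, C6-C4 and C1-O9, and the new ring has six atoms, O9 among them. C8-C2 rises to a double bond, while C6-C8, C2-C1 and C4-O9 each drop to a single bond.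

The forecaster reasoned that the aldehyde would draw electrons from the diene. It reasoned that the lone pairs of fluorine would keep the diene supplied with electrons. It thought that the methylsulfonyl group would drain the diene and, mistakenly, that it would give both new bonds the wrong polarity; in fact the group makes C1 electrophilic, which suits the bond to the nucleophilic O9. The forecaster concluded that the fluoro member would have the lower barrier, and that the gap would have a definite size.

Here the level is ωB97M-V/def2-TZVP//B3LYP-D3(BJ)/def2-SVP in the gas phase, energies are told in electronic energy and a barrier is measured from the separated molecules, save where something else is named. The blind forecast that the fluoro member would have the lower barrier does not hold: the barrier in electronic energy above the separated molecules at ωB97M-V/def2-TZVP//B3LYP-D3(BJ)/def2-SVP in the gas phase for the methylsulfonyl member, 18.0 kcal/mol, is lower than that for the fluoro member, 26.7 kcal/mol. On the size of the gap, the blind forecast of 4.0 kcal/mol for the gap by which the fluoro member would lie below the other, both barriers taken in electronic energy above the separated molecules at ωB97M-V/def2-TZVP//B3LYP-D3(BJ)/def2-SVP in the gas phase, came out 12.7 kcal/mol too large. From one member to the other, the barrier in electronic energy above the separated molecules at ωB97M-V/def2-TZVP//B3LYP-D3(BJ)/def2-SVP in the gas phase of the methylsulfonyl member lies 8.7 kcal/mol below that of the fluoro member. The barrier pair also exists at the level of the geometries, where the barrier in electronic energy above the separated molecules at B3LYP-D3(BJ)/def2-SVP in the gas phase for the methylsulfonyl member, 11.3 kcal/mol, is lower than that for the fluoro member, 21.5 kcal/mol.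

Both transition states are endo, with the reacting atoms in a ring of six. The transition state is central in both members. The group stands on C2, C2 is bonded to C1, and the bond to look at now is C1-O9. C1-O9 at the transition state of the methylsulfonyl member, 1.92 Å, is shorter than that bond at the transition state of the fluoro member, 2.06 Å. Bond orders are Wiberg bond orders in the IAO basis, at B3LYP-D3(BJ)/def2-SVP. For this bond, the share of its change in bond order that C1-O9 has made at the transition state of the fluoro member, 36%, is smaller than that at the transition state of the methylsulfonyl member, 44%.

The bond at the other end of the diene is C6-C4. C6-C4 at the transition state of the fluoro member, 1.99 Å, is shorter than that bond at the transition state of the methylsulfonyl member, 2.12 Å, and the share of its change in bond order that C6-C4 has made at the transition state of the methylsulfonyl member, 42%, is smaller than that at the transition state of the fluoro member, 50%. The two new bonds of one member can also be set beside each other. At the transition state of the methylsulfonyl member, C1-O9 and C6-C4 are about equally far along.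

The step ends in rings such as `CS(=O)(=O)C1=CC[C@H](Cc2ccco2)OC1`, and the reaction energy in electronic energy between the separate, relaxed molecules of the two sides at ωB97M-V/def2-TZVP//B3LYP-D3(BJ)/def2-SVP in the gas phase for the methylsulfonyl member, -30.7 kcal/mol, is lower than that for the fluoro member, -28.2 kcal/mol.

Which distance at the transition state goes with the barrier in this pair?

In this pair the lower barrier in electronic energy above the separated molecules at ωB97M-V/def2-TZVP//B3LYP-D3(BJ)/def2-SVP in the gas phase goes with the shorter C1-O9 distance at the transition state.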